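Bonds to make and break in this step, straight from the drawing: `C[C@:3]1(c2ccc(Br)cc2)[CH:7]=[CH:5][CH2:2]1>>C/[C:3](c1ccc(Br)cc1)=[CH:7]/[CH:5]=[CH2:2]`. C3-C2 breaks. C3-C7 rises to a double bond. C5-C2 rises to a double bond. C7-C5 drops to a single bond. That is the whole list: one broken bond and no new connection between atoms, and the three other entries are changes of order along a chain of carbons that stays connected.

Read the reactant as a ring. It is a cyclobutene, a four-membered carbocycle with one double bond. Going round it, C3 carries a methyl group and a para-bromophenyl group, C7 and C5 are the two alkene carbons with one hydrogen each, and C2 is a methylene carbon bonded to C3 and C5. C3 is a stereocentre as drawn, with methyl, aryl, C7 and C2 as its four neighbours.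

Now read the product. The chain runs C3, C7, C5, C2, with a double bond at each end and a single bond in the middle, so it is an open-chain diene. C2 is now a terminal methylene carbon that still has its two hydrogens. C3 is an alkene carbon with three neighbours, and the methyl and aryl groups are still on it. The stereocentre at C3 is gone in the product; the drawing fixes the geometry of the C3-C7 double bond instead, with the methyl group trans to C5 and the aryl group cis to it.

Reactant and product are both neutral and have the same atoms, so this is an isomerisation of one molecule with no partner. The methyl group, the aryl ring and its bromine are spectators in the drawing: none of their bonds is on the list. How high is the saddle point between ring and diene?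

Each number in a solvent rests on single points at the gas-phase geometries, in electronic energy at B3LYP-D3(BJ)/def2-SVP, and is set against the gas phase; the barrier is counted from the minimum at the reactant end of the path; up to 0.5 kcal/mol counts as about the same. In the calculation the ring opening has a barrier of 33.0 kcal/mol in the gas phase. For acetonitrile, the conductor-like model lowers the barrier by 0.2 kcal/mol; SMD raises it by 0.2 kcal/mol: both count as about the same as in the gas phase. For toluene, the conductor-like model lowers the barrier by 0.1 kcal/mol; SMD raises it by 0.3 kcal/mol: both count as about the same as in the gas phase. Between the two solvents in the conductor-like model the barrier differs by 0.1 kcal/mol, which counts as about the same. Charges are IAO charges. The labelled atoms are C3, the carbon bearing the methyl and aryl groups, its ring neighbour C7, then C5, and the methylene carbon C2; at them C3-C2 breaks, C3-C7 and C5-C2 each rise to a double bond, and C7-C5 drops to a single bond. Signs aside, the labelled atoms bear about as much charge at the transition state as at the reactant end of the path. Take 100 steps computed alike whose labelled atoms bear about as much charge, signs aside, at the transition state: acetonitrile in the conductor-like model lowers the barrier in 48 of them, leaves it about the same in 35 and raises it in 17; this step is among the 35 with about the same barrier; in SMD acetonitrile leaves this step's barrier about the same.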